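Notes to self on the ring closure between `C[Si](C)(C)[CH:9]=[N+:4]=[N-:8]` and `C/[CH:7]=[CH:2]/C=O`.

The bonds change inside a ring of five atoms: C9, N4 and N8 from the silyl diazo compound, C7 and C2 from the enal. Going round, the ring is C9, N4, N8, C7, C2 and back to C9. With labels the whole thing is `C[Si](C)(C)[CH:9]=[N+:4]=[N-:8].C/[CH:7]=[CH:2]/C=O>>C[Si](C)(C)[C@@H:9]1[N:4]=[N:8][C@@H:7](C)[C@@H:2]1C=O`. C9 carries the trimethylsilyl group and a hydrogen, N4 is the middle nitrogen with the formal positive charge, and N8 is the terminal nitrogen with the formal negative charge. On the other partner, C7 carries the methyl group and C2 carries the aldehyde group; the enal is s-trans at the transition state.

Bookkeeping from the drawings. Two bonds form: C9-C2 forms and N8-C7 forms. Nothing breaks outright. C9-N4 drops to a single bond, and C2-C7 drops to a single bond. The product `C[C@@H]1N=N[C@@H]([Si](C)(C)C)[C@H]1C=O` is a five-membered ring that keeps a nitrogen-nitrogen double bond, with the silyl group, the aldehyde group and the methyl group on its three ring carbons. Both formal charges are gone in the product.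

Questions I want answered while walking along the path. How many stages does the bond change take? Where on the path does the transition state lie? How long are C9-C2 and N8-C7 near the top, and what are their bond orders there? How high is the top? And where do the atoms stand, and what is the energy, near the product end?

Conventions, so that I can still read this next year: bond orders are Wiberg bond orders in the IAO basis; energies are given in electronic energy at B3LYP-D3(BJ)/def2-SVP in the gas phase, unless something else is named, and a barrier is counted from the complex of the two partners.

On the number of stages: along the path the bonds change in one stage.

Now the middle of the path. The things to look at here are the two gaps across which the partners join, carbon to carbon on one side of the ring and nitrogen to carbon on the other. In the calculation, at 50% of the stretch of the path in which the bonds change the electronic energy at B3LYP-D3(BJ)/def2-SVP in the gas phase is 19.9 kcal/mol above the complex of the two partners, with C9-C2 at 2.27 Å (bond order 0.34), N8-C7 at 2.07 Å (0.41).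

Where is the saddle point relative to that? As computed, the transition state comes at 52% of the stretch of the path in which the bonds change, and judged by how far the bond changes have come, the transition state is central.

How high is it? The path's own top amounts to a 20.0 kcal/mol barrier in electronic energy above the complex of the two partners at B3LYP-D3(BJ)/def2-SVP in the gas phase. A single point on the same geometry gives a 22.2 kcal/mol barrier in electronic energy above the complex of the two partners at ωB97M-V/def2-TZVP//B3LYP-D3(BJ)/def2-SVP in the gas phase.

For each new bond there is also a midpoint marker worth copying down. For the carbon-carbon one, C9-C2 is half changed at 60% of the stretch of the path in which the bonds change. For the nitrogen-carbon one, N8-C7 is half changed at 56% of that stretch.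

Next, the product end. Look again at the same two distances and their bond orders, and at the sign of the energy: at 97% of the stretch of the path in which the bonds change the electronic energy at B3LYP-D3(BJ)/def2-SVP in the gas phase is 5.3 kcal/mol below the complex of the two partners, with C9-C2 at 1.72 Å (bond order 0.88), N8-C7 at 1.58 Å (0.91).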